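Which bonds have to be made and broken in `CC/[N:9]=[C:2](\C)[N:3](CC(=O)OC)[C:1](C)=O>>CC[N:9](/[C:2](C)=[N:3]/CC(=O)OC)[C:1](C)=O`, and how high is the barrier of this step?

The bond to be made is C1-N9, and the bond to be broken is C1-N3. The step drawn here, read from left to right, is a 1,3-shift of an acyl group between the two nitrogens of an amidine.

Start with the reactant, an open chain. C2 is the amidine carbon: it carries a methyl group, a double bond to N9 and a single bond to N3. N9 carries an ethyl group, and C2 is its other partner. N3 has three single bonds: one to C2, one to C1, and one to a methylene carbon that leads on to a methyl ester. C1 is the carbonyl carbon of an acetyl group, and it bears a methyl group and a doubly bonded oxygen beside its bond to N3.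

The molecule therefore holds two carbonyl groups. The acetyl carbonyl at C1 belongs to the reacting atoms, while the ester carbonyl stands at the end of the side chain on N3 and keeps all its bonds. The ethyl group and the methyl groups on C1 and C2 also keep theirs, and C1 holds on to its methyl group and its oxygen throughout. Both structures contain the same atoms, and neither carries a formal charge.

In the product, C1-N9 is the new bond, and N9 bears the ethyl group and the acetyl group. C2-N9 drops to a single bond. N3-C2 rises to a double bond, and N3 now bears C2 and the methylene carbon of the ester side chain.

Both barriers are electronic energies in the gas phase, counted from the reactant at its lowest located minimum, on geometries from B3LYP-D3(BJ)/def2-SVP. From B3LYP-D3(BJ)/def2-SVP to B3LYP-D3(BJ)/def2-TZVP this step's barrier goes from 30.0 kcal/mol to 29.7 kcal/mol: by -0.3 kcal/mol. That move has a median of +0.2 kcal/mol in its class (30 steps computed alike) and runs from -0.4 kcal/mol to +0.9 kcal/mol in eight of ten: this step lies inside that span. The class's median move, +0.2 kcal/mol, is small: what counts on a next step of this class computed alike is the allowance: the barrier at B3LYP-D3(BJ)/def2-SVP with the median added came within 0.7 kcal/mol of the barrier at B3LYP-D3(BJ)/def2-TZVP in eight of ten or more of these steps. For this step too the sum came within the allowance: 30.2 kcal/mol, 0.5 kcal/mol from its barrier at B3LYP-D3(BJ)/def2-TZVP.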